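Bonds to make and break, by label, in `C[CH:9](NCC(N)O)[OH:3]>>C[C:9](NCC(N)O)=[O:3].[H][H]`: you make H3-H9, and you break C9-H9 and O3-H3. In this step, as in every member of its class, a hydrogen-hydrogen bond forms, a carbon-hydrogen bond breaks, a hydrogen-oxygen bond breaks and a carbon-oxygen single bond becomes a double bond; the members are steps that start from one molecule, all from two public data sets and recomputed here. Membership goes by the changing bonds and by which of them share an atom, not by what else the molecule bears; the largest member has 9 non-hydrogen atoms. What is the reactant, then? It is an open chain with two carbons that each bear a hydroxyl group and a nitrogen. The one that reacts is C9. Look at what it bears: a methyl group, H9, the oxygen O3 with its hydrogen H3, and the secondary amine nitrogen of the chain. That nitrogen carries one hydrogen and leads on through a methylene group to the second such carbon, which bears a hydroxyl group and an amino group. The two hydrogens that leave stand on neighbouring atoms: H9 on C9, H3 on O3, with C9 and O3 bonded to each other. Where do they go? To each other, and H3-H9 is the new bond. At the saddle point the reacting atoms C9, O3, H3 and H9 form a ring of four atoms. And what do you get? One product is the hydrogen molecule, made of H9 and H3. The other is an amide: C9-O3 rises to a double bond, and C9 now bears the methyl group, the nitrogen and the doubly bonded O3. Geometries from B3LYP-D3(BJ)/def2-SVP; on them electronic energies in the gas phase, barriers from the minimum at the reactant end of the path. -1.4 kcal/mol: by so much this step's barrier moves from B3LYP/def2-SVP, 57.2 kcal/mol, to B3LYP-D3(BJ)/def2-SVP, 55.8 kcal/mol. For that change the class's median is -0.5 kcal/mol over 106 steps computed alike; eight of ten lie between -1.0 kcal/mol and -0.3 kcal/mol; this step lies under the lower end of that span. In the median the class hardly moves, by -0.5 kcal/mol: what matters is the allowance; the barrier at B3LYP-D3(BJ)/def2-SVP of a next step computed alike is estimated by its barrier at B3LYP/def2-SVP with the class's median added, give or take 0.5 kcal/mol: eight of ten or more of the counted steps lay inside. If nothing is added, this step's barrier at B3LYP/def2-SVP is 1.4 kcal/mol off the one at B3LYP-D3(BJ)/def2-SVP; once the median is added the distance is 0.9 kcal/mol (the sum: 56.7 kcal/mol): outside the allowance. This step belongs to the 106 steps counted.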